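Each reacting carbon in `[H]/N=[CH:5]/C.[H]/N=[C:2](\C)[N:7](C)N>>[H]/N=[C:5](/C)[N:7](C)N.[H]/N=[CH:2]\C` carries a methyl group and a double bond to a nitrogen that bears one hydrogen. The class of this step gathers steps that start from two molecules, drawn from a public data set and recomputed alike, in each of which, as here, a carbon-hydrogen bond forms, a carbon-nitrogen bond forms, a carbon-hydrogen bond breaks and a carbon-nitrogen bond breaks. Membership goes by the changing bonds and by which of them share an atom, not by what else the molecules bear; the largest member has 9 non-hydrogen atoms. The first molecule, the imine `[H]/N=[CH:5]/C`, has H5 as the remaining substituent on C5. The second molecule, `[H]/N=[C:2](\C)[N:7](C)N`, has N7 in that place on C2, and N7 bears a methyl group and an amino group as well. As drawn, the hydrogen on the imine nitrogen and the methyl group lie on opposite sides of the double bond at C5 and on the same side of the double bond at C2. Of the four reacting atoms, C2 and C5 are doubly bonded carbons, H5 is a hydrogen, and N7 is a nitrogen with three single bonds. C5-H5 breaks and N7-C2 breaks; C2-H5 forms and N7-C5 forms. At the saddle point the reacting atoms form a ring of four atoms, in the sequence C2, H5, C5, N7. New in the products are the bond that places N7, with its methyl and amino groups, on C5 and the bond that places H5 on C2. Gas phase, electronic energies, barriers from the separated molecules; the geometries come from B3LYP-D3(BJ)/def2-SVP. From B3LYP/def2-SVP to B3LYP-D3(BJ)/def2-SVP this step's barrier goes from 77.5 kcal/mol to 68.9 kcal/mol: by -8.6 kcal/mol. The class's own record, 60 steps computed alike: a median move of -6.4 kcal/mol, eight of ten from -8.8 kcal/mol to -4.9 kcal/mol: this step lies inside that span. For a next step of this class computed alike, add the class's median to its barrier at B3LYP/def2-SVP and allow 2.4 kcal/mol either way for the barrier at B3LYP-D3(BJ)/def2-SVP: it held in eight of ten or more of these steps. Taken as it is, this step's barrier at B3LYP/def2-SVP misses the one at B3LYP-D3(BJ)/def2-SVP by 8.6 kcal/mol; with the median added the sum reads 71.1 kcal/mol and misses by 2.2 kcal/mol: within the allowance. The 60 steps counted include this step.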